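What could the forecaster see, and what not? It had the two drawn structures, the list of bonds that change, and the method to be used. It had no energy, no length and no bond order from the calculation.

The structures are these. The reactant `C1[C@@H]2[CH2:6][C@:5]2([CH3:4])[O:3]1` is a bicycle in which a three-membered carbon ring and a four-membered ring holding O3 share one edge. C5 sits at a bridgehead and carries the methyl carbon C4, the ring oxygen O3 and the methylene carbon C6. In the product `C1[C@H]([CH2:6][CH3:4])[C-:5]=[O+:3]1` the four-membered ring is still there. The bond C4-C6 forms, so an ethyl group now hangs on the ring methine. C4-C5 breaks and C5-C6 breaks. C5 is left with two neighbours, O3 and the methine carbon, and is drawn with a formal negative charge next to a formally positive O3.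

How high would the barrier be? The forecaster reasoned that the step runs against the direction in which a divalent carbon inserts into a carbon-carbon bond. It argued that two carbon-carbon bonds are traded for one, so the forward step should cost a good deal of energy. The opening of the small ring and the oxygen next to C5 were expected to pay back only a part of that. Where would the saddle point lie? The forecaster concluded that a costly step should place it close to the product side. What would the methyl group look like there? The forecaster pictured C4 bridging C5 and C6. It thought the old contact to C5 should be somewhat the longer of the two, since the product was expected to be close.

What has to be known now is the geometry at the saddle point. The optimised structure shows a single imaginary frequency of 682i cm-1, and the path has a single stage. Where is the methyl carbon with respect to its new partner? The saddle point has C4-C6 measuring 2.01 Å at the transition state, against C4-C6 measuring 1.53 Å at the product end of the path. On this contact, the blind forecast of 2.00 Å for C4-C6 at the transition state is 0.01 Å shorter than the calculated value and counts as a hit. And its old partner? The bond starts as C4-C5 measuring 1.49 Å at the reactant end of the path and is found as C4-C5 measuring 1.92 Å at the transition state. The forecast of 2.15 Å for C4-C5 is 0.23 Å longer than the calculated value. The guess that the old contact would be the longer of the two does not hold: at the saddle point C4-C5 is shorter than C4-C6. The third bond of the triangle is C5-C6 measuring 2.00 Å.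

Lengths alone do not tell how much bonding is left. A convention is needed: by bond order is meant the Wiberg bond order in the IAO basis, by charge the IAO charge. With it, C4-C6 has made 46% of its change in bond order at the transition state, and C4-C5 has made 47% of its change in bond order. For the ring bond, C5-C6 has made 57% of its change in bond order. Over the set, the three forming and breaking bonds have made 50% of their change in bond order on average. As to the place of the saddle point on the path, the blind forecast that the transition state would be late does not hold: the saddle point is central.

What remains is the energy, and that needs its own convention: energies are given in electronic energy at B3LYP-D3(BJ)/def2-SVP in the gas phase, unless something else is named, and a barrier is counted from the minimum at the reactant end of the path. How does the product end stand against the reactant end? The calculation finds a reaction energy in electronic energy between the minima at the two ends of the path at B3LYP-D3(BJ)/def2-SVP in the gas phase that comes to 32.6 kcal/mol. Does the height of the saddle point depend on the functional? Two single-point checks give a barrier in electronic energy above the minimum at the reactant end of the path at M06-2X/def2-TZVP//B3LYP-D3(BJ)/def2-SVP in the gas phase that comes to 91.2 kcal/mol and a barrier in electronic energy above the minimum at the reactant end of the path at ωB97M-V/def2-TZVP//B3LYP-D3(BJ)/def2-SVP in the gas phase that comes to 89.8 kcal/mol. On the geometry's own method the climb is a barrier in electronic energy above the minimum at the reactant end of the path at B3LYP-D3(BJ)/def2-SVP in the gas phase that comes to 91.0 kcal/mol. For this quantity, the blind forecast of 52.0 kcal/mol for the barrier in electronic energy above the minimum at the reactant end of the path at B3LYP-D3(BJ)/def2-SVP in the gas phase lies 39.0 kcal/mol under the calculated value.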